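`C[C:6](C)(C1OCCO1)[c:4]1[n:5][o:1][c:2](=O)[o:3]1>>C[C:6](C)(C1OCCO1)[N:5]=[C:4]=[O:3].O=[C:2]=[O:1]`

`C[C:6](C)(c1ccc(F)cc1)[c:4]1[n:5][o:1][c:2](=O)[o:3]1>>C[C:6](C)(c1ccc(F)cc1)[N:5]=[C:4]=[O:3].O=[C:2]=[O:1]`

The pair shown is made of two reactions of a single class: from left to right as drawn, a loss of carbon dioxide from a dioxazolone to an isocyanate (the Lossen type) each time.

Same in both members: the left-hand side is one molecule, and its core is a five-membered dioxazolone ring. Ring atoms in order: C4, N5, O1, C2, O3, with a carbonyl oxygen on C2 outside the ring. C4 carries C6, a carbon with two methyl groups and one other group. The right-hand side is two molecules in both members: an isocyanate, with C6 on N5 and the chain N5, C4, O3 joined by double bonds, and carbon dioxide, made of C2, O1 and the old carbonyl oxygen. The ring is gone.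

Bond bookkeeping, once for both members. C6-N5 forms, a new bond on the right. C6-C4 breaks. N5-O1 breaks. C2-O3 breaks. C4-O3 rises to a double bond, and O1-C2 rises to a double bond.

Now the one changed group, the third substituent on C6. In the 1,3-dioxolan-2-yl member that group is the 1,3-dioxolan-2-yl ring, attached to C6 through the carbon lying between its two oxygens. The 4-fluorophenyl member has a 4-fluorophenyl ring there, attached through the ring carbon opposite the one bearing fluorine. On both sides of both reactions the group stands directly on C6, an atom whose bonds change: C6 is bonded to C4 on the left and to N5 on the right.

Lower means further towards the negative; at 1.0 kcal/mol or less apart, two reaction energies are too close to call; the same structures, those optimised in the gas phase, are used in both media; a reaction energy is, for both members, the difference between the separate, relaxed molecules of the two sides, left-hand side subtracted from right-hand side; only the medium changes; the reaction energies stay electronic and at B3LYP-D3(BJ)/def2-SVP.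

Taken in the gas phase, the reaction energy is -43.4 kcal/mol in the 1,3-dioxolan-2-yl member's case and -41.7 kcal/mol in the 4-fluorophenyl member's, so that the 1,3-dioxolan-2-yl member lies 1.7 kcal/mol lower.

The reaction energies in a conductor-like polarizable continuum model of toluene are -42.9 kcal/mol (the 1,3-dioxolan-2-yl member) and -41.1 kcal/mol (the 4-fluorophenyl member): the 1,3-dioxolan-2-yl member is lower in reaction energy by 1.8 kcal/mol.

The difference, the 4-fluorophenyl member's reaction energy less the 1,3-dioxolan-2-yl member's, is itself a reaction energy: that of a formal exchange, the 4-fluorophenyl member's reaction run forwards and the 1,3-dioxolan-2-yl member's run backwards.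

Between the gas phase and the conductor-like model of toluene the shifts in reaction energy are +0.5 kcal/mol for the 1,3-dioxolan-2-yl member, +0.6 kcal/mol for the 4-fluorophenyl member: the difference goes from +1.7 kcal/mol to +1.8 kcal/mol, a change of 0.1 kcal/mol.

The count for this class covers 269 pairs built from 190 reactions: a reaction energy shifts by 0.6 kcal/mol in the median, a difference by 0.1 kcal/mol (sizes only); eight in ten differences change by 0.3 kcal/mol at most; a lower member is named in the gas phase in 104 pairs; in the conductor-like model of toluene that member stays lower in 100, gives way in none, and the call is too close in 4; this pair is part of that count.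

Looking ahead to the next pair of this class, the difference in the gas phase serves as the estimate in the conductor-like model of toluene, to within 0.3 kcal/mol eight times out of ten; in 100 of the 104 ranked pairs the lower member stays the same; for a single reaction energy the median shift is 0.6 kcal/mol, two times the difference's 0.1 kcal/mol or more; what is measured is the change of medium, not the error of the continuum model.

For this pair the rule is off by 0.1 kcal/mol, a miss within the 0.3 kcal/mol that covers eight pairs in ten; in the gas phase as in the conductor-like model of toluene, the lower reaction energy belongs to the 1,3-dioxolan-2-yl member.

How often such an estimate holds was counted on some computed cases of the class; for further cases it may hold less often.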